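How far does the barrier of this step depend on the way it is calculated, and what can I carry over to a next step of its class?

Begin with the groups on the reacting atoms, as drawn in `C[C:1](=[CH2:2])[CH3:3].[NH:9]=[CH2:6]>>C[C:1]([CH2:2][CH2:6][NH2:9])=[CH2:3]`. A class means here the same pattern of bonds that form, break or change their order, between the same elements; its members are steps of two public data sets, computed anew.

The molecule on the left, `[CH2:2]=[C:1](C)[CH3:3]`, is isobutene: a central carbon C1 with three carbon neighbours. C2 is a methylene end, joined to C1 by the double bond. C3 is a methyl group on C1, and one of its three hydrogens, H3, is the atom that travels. A second methyl group sits on C1 as well; it is a bystander, with no bond of its own changing. The partner, `[CH2:6]=[NH:9]`, is methanimine: C6 is a methylene end, N9 carries one hydrogen, and the two are joined by a double bond. Neither C6 nor N9 bears a carbon group.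

Now the bonds. The C6-C2 bond forms, joining the methylene end of the alkene to the imine carbon. H3 leaves C3: the C3-H3 bond breaks, and the N9-H3 bond forms. C1-C2 drops to a single bond, C6-N9 drops to a single bond, and C3-C1 rises to a double bond. All of these changes belong to the same step, and at the saddle point the reacting atoms C1, C2, C6, N9, H3 and C3 form a ring of six atoms.

What is new in the product, `[CH2:3]=[C:1](C)[CH2:2][CH2:6][NH2:9]`, is a chain of two methylene groups, C2 and C6, running from C1 to N9. N9 now bears two hydrogens as a primary amine, and C3 is the methylene end of the double bond, with C1 still carrying its methyl group.

Barriers from the separated molecules, in electronic energy, in the gas phase, on geometries optimised at B3LYP-D3(BJ)/def2-SVP. Between M06-2X/def2-TZVP and ωB97M-V/def2-TZVP this step's barrier moves by +1.9 kcal/mol: from 26.9 kcal/mol to 28.8 kcal/mol. The class's own record, 52 steps computed alike: a median move of +1.4 kcal/mol, eight of ten from +0.3 kcal/mol to +2.1 kcal/mol: this step lies inside that span. Add the class's median to a barrier at M06-2X/def2-TZVP: in eight of ten or more of these steps the sum lay within 1.1 kcal/mol of the barrier at ωB97M-V/def2-TZVP; on a next step of the class allow for as much. On this step itself 26.9 kcal/mol with the median added gives 28.3 kcal/mol, 0.5 kcal/mol from the 28.8 kcal/mol at ωB97M-V/def2-TZVP: within that allowance; taken as it is, the barrier at M06-2X/def2-TZVP misses that at ωB97M-V/def2-TZVP by 1.9 kcal/mol; this step is itself among the 52 steps counted.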